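We start with what sits on the reacting atoms. The ring `Br[c:3]1[n:5][n:2][cH:10][n:7][n:1]1` carries a bromine on C3 and a hydrogen on C10. C3 and C10 stand opposite each other in this six-membered ring, and the other four ring atoms are nitrogens. The partner `CO[C:8]#[CH:9]` carries a methoxy group on C8 and a hydrogen on C9, the two carbons of the triple bond. Written out, the step is `Br[c:3]1[n:5][n:2][cH:10][n:7][n:1]1.CO[C:8]#[CH:9]>>CO[C:8]1=[CH:9][C@:3]2(Br)[N:5]=[N:2][C@H:10]1[N:7]=[N:1]2`.

The step drawn here, read from left to right, is a Diels-Alder reaction of an azine with an alkyne.

Two bonds form, C3-C9 and C10-C8, and the product `CO[C:8]1=[CH:9][C@:3]2(Br)[N:5]=[N:2][C@H:10]1[N:7]=[N:1]2` is a bicycle with C3 and C10 at its bridgeheads. In the drawing N1-N7 rises to a double bond, and so does N5-N2, while C8-C9 drops from a triple to a double bond and the four C-N bonds end as single bonds.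

What would one expect from these structures? The forecaster reasoned that the methoxy group would make C9 the nucleophilic end of the triple bond. It reasoned that the bromine would make C3 the more electrophilic ring carbon. The forecaster concluded that C3-C9 would form first and that C10-C8 would close later. It expected one transition state and one continuous descent, since the second bond would need only a small further motion. The forecaster argued that the bromine and the four nitrogens would activate the ring strongly. It expected an electron-rich alkyne and a large gain toward the product. From these features the transition state should come early, and the forecaster guessed a value for the barrier above the complex.

Now we go along the path. The setting, unless another is named: electronic energy, B3LYP-D3(BJ)/def2-SVP, the gas phase, with a barrier measured from the complex of the two partners. The bond orders are of Wiberg's kind, in the IAO basis and the charges are IAO charges.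

First, its shape. The blind forecast that the path would run in one stage holds: the path runs in one stage.

Where does the transition state lie? The transition state lies at 40% of the stretch of the path in which the bonds change. The blind forecast that the transition state would be early holds: early or late is judged here by the bond orders: on average the two forming bonds have come 30% of their way at the transition state (early under 40%, late over 60%), which makes it early; the place on the way, in per cent of the stretch, is a second measure.

How high is that saddle point? The calculation gives a 21.8 kcal/mol barrier in electronic energy above the complex of the two partners at ωB97M-V/def2-TZVP//B3LYP-D3(BJ)/def2-SVP in the gas phase. Beside it stands a 20.3 kcal/mol barrier in electronic energy above the complex of the two partners at B3LYP-D3(BJ)/def2-SVP in the gas phase. The blind forecast of 14.0 kcal/mol for the barrier in electronic energy above the complex of the two partners at B3LYP-D3(BJ)/def2-SVP in the gas phase lies 6.3 kcal/mol under the calculated value.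

Do C3-C9 and C10-C8 change together or one after the other? C10-C8 and C3-C9 are about equally far along at the transition state. C3-C9 has made half of its change by 56% of the stretch of the path in which the bonds change, and C10-C8 has made half of its change by 54% of that stretch. The blind forecast that C3-C9 would change before C10-C8 along the path stays open: the calculation does not settle it.

Now we read C3-C9 and C10-C8 beyond the transition state. At 50% of the stretch of the path in which the bonds change, the electronic energy at B3LYP-D3(BJ)/def2-SVP in the gas phase is 18.7 kcal/mol above the complex of the two partners, with C3-C9 at 2.13 Å (bond order 0.43), C10-C8 at 2.04 Å (0.44). The same two bonds once more: at 96% of that stretch the energy is -27.8 kcal/mol, with C3-C9 at 1.63 Å (bond order 0.95), C10-C8 at 1.56 Å (0.94).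

The point at 96% of that stretch is not the path's end: its energy stands 12.4 kcal/mol above the minimum at the product end of the path. We close on a reaction energy that comes to -40.2 kcal/mol in electronic energy between the minima at the two ends of the path at B3LYP-D3(BJ)/def2-SVP in the gas phase.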